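`C=[C:2]=[O:9].C[Si](C)(C)[CH:3]=[C:8]=O`

I start with the two molecules. In one, the central carbon C2 carries O9 and a methylene end. In the other, C3 carries a trimethylsilyl group and one hydrogen, and its neighbour C8 carries an oxygen. I write the step down as drawn: `C=[C:2]=[O:9].C[Si](C)(C)[CH:3]=[C:8]=O>>C=[C:2]1[O:9][C:8](=O)[C@@H:3]1[Si](C)(C)C`.

I read the changes off the two sides. C3-C2 forms. C8-O9 forms. C3-C8 drops to a single bond. C2-O9 drops to a single bond. The product has a four-membered ring, with the methylene end outside the ring on C2 and the silyl group on C3. As drawn, from left to right, this step is a [2+2] cycloaddition of two ketenes to a 4-alkylidene beta-lactone (the diketene type).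

That settles the structures. The saddle point and the minima on both sides were optimised at B3LYP-D3(BJ)/def2-SVP. Every other level here is a single point on those geometries. Two questions stay open. How high is the barrier at each level? How far does each number lie from the one at the geometry's own level?

What follows is electronic energy at B3LYP-D3(BJ)/def2-SVP in the gas phase wherever nothing else is named, with each barrier counted from the separated molecules.

I begin at the geometry's own level. The calculation gives a barrier in electronic energy above the separated molecules at B3LYP-D3(BJ)/def2-SVP in the gas phase that comes to 23.8 kcal/mol. For the whole step I note a reaction energy of -22.6 kcal/mol in electronic energy between the separate, relaxed molecules of the two sides at B3LYP-D3(BJ)/def2-SVP in the gas phase.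

Now the dispersion term. At B3LYP-D3(BJ)/def2-SVP, in electronic energy, the D3(BJ) dispersion term lowers the barrier, counted from the separated molecules, by 6.4 kcal/mol.

Next I remove that term and keep the basis set. On those geometries I find a barrier in electronic energy above the separated molecules at B3LYP/def2-SVP//B3LYP-D3(BJ)/def2-SVP in the gas phase that comes to 30.1 kcal/mol. The figure for the whole step is a reaction energy of -17.3 kcal/mol in electronic energy between the separate, relaxed molecules of the two sides at B3LYP/def2-SVP//B3LYP-D3(BJ)/def2-SVP in the gas phase.

Then I change the basis set. Here I write down a barrier in electronic energy above the separated molecules at B3LYP/6-31G(d)//B3LYP-D3(BJ)/def2-SVP in the gas phase that comes to 28.8 kcal/mol. Beside it goes a reaction energy of -18.7 kcal/mol in electronic energy between the separate, relaxed molecules of the two sides at B3LYP/6-31G(d)//B3LYP-D3(BJ)/def2-SVP in the gas phase. Set against B3LYP-D3(BJ)/def2-SVP, B3LYP/6-31G(d)//B3LYP-D3(BJ)/def2-SVP raises the barrier, counted from the separated molecules, by 5.0 kcal/mol, both in electronic energy in the gas phase.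

I move on to a second functional. On the same geometries I note a barrier in electronic energy above the separated molecules at PBE0-D3(BJ)/def2-SVP//B3LYP-D3(BJ)/def2-SVP in the gas phase that comes to 20.8 kcal/mol. For the whole step I have a reaction energy of -30.1 kcal/mol in electronic energy between the separate, relaxed molecules of the two sides at PBE0-D3(BJ)/def2-SVP//B3LYP-D3(BJ)/def2-SVP in the gas phase. Set against B3LYP-D3(BJ)/def2-SVP, PBE0-D3(BJ)/def2-SVP//B3LYP-D3(BJ)/def2-SVP lowers the barrier, counted from the separated molecules, by 2.9 kcal/mol, both in electronic energy in the gas phase.

A third functional remains, and it comes with two basis sets. I take them one at a time. With the first I find a barrier in electronic energy above the separated molecules at ωB97X-D/6-311+G(d,p)//B3LYP-D3(BJ)/def2-SVP in the gas phase that comes to 25.2 kcal/mol. I also note a reaction energy of -21.2 kcal/mol in electronic energy between the separate, relaxed molecules of the two sides at ωB97X-D/6-311+G(d,p)//B3LYP-D3(BJ)/def2-SVP in the gas phase. Set against B3LYP-D3(BJ)/def2-SVP, ωB97X-D/6-311+G(d,p)//B3LYP-D3(BJ)/def2-SVP raises the barrier, counted from the separated molecules, by 1.5 kcal/mol, both in electronic energy in the gas phase.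

The second basis set is the last entry. It brings a barrier in electronic energy above the separated molecules at ωB97X-D/def2-TZVP//B3LYP-D3(BJ)/def2-SVP in the gas phase that comes to 26.2 kcal/mol. The step itself comes with a reaction energy of -20.8 kcal/mol in electronic energy between the separate, relaxed molecules of the two sides at ωB97X-D/def2-TZVP//B3LYP-D3(BJ)/def2-SVP in the gas phase. Set against B3LYP-D3(BJ)/def2-SVP, ωB97X-D/def2-TZVP//B3LYP-D3(BJ)/def2-SVP raises the barrier, counted from the separated molecules, by 2.5 kcal/mol, both in electronic energy in the gas phase.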